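`O=[C:6]1[CH2:4][C@@H:7](Cl)[CH2:3]1`

Which bonds have to be made and broken among C3, C4, C6 and C7 in `O=[C:6]1[CH2:4][C@@H:7](Cl)[CH2:3]1>>O=[C:6]=[CH2:4].Cl[CH:7]=[CH2:3]`?

As drawn, from left to right, this step is a [2+2] cycloreversion of a cyclobutanone to a ketene and an alkene.

What is the starting molecule? It is a cyclobutanone with one chlorine substituent. Its four-membered ring is made of carbon alone. C6 is the carbonyl carbon, doubly bonded to an oxygen outside the ring. C3 and C4 are methylene carbons, each bearing two hydrogens, and each is bonded to both C6 and C7. C7 is the ring atom with no bond to C6; it bears the chlorine and one hydrogen. As drawn, C3 and C4 carry the same groups, and the labels tell them apart.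

Which bonds break? C4-C7 breaks and C3-C6 breaks. These two bonds are opposite edges of the ring: they share no atom.

Which bonds are made? No bond forms between atoms that were apart in the cyclobutanone. The other two ring edges stay in place and change in order. C4-C6 rises to a double bond, and C7-C3 rises to a double bond.

What stands at the end of the step? The ring is gone, and one molecule has become two. In the ketene, C6 bears two double bonds, one to oxygen and one to C4, and C4 keeps its two hydrogens. In the second product, chloroethene, C7 bears the chlorine and its hydrogen, and C3 keeps its two hydrogens.

What sits at the reacting atoms and stays untouched? The carbon-oxygen double bond at C6 is drawn on both sides of the arrow, and so is the carbon-chlorine bond at C7.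

B3LYP-D3(BJ)/def2-SVP for energies, geometries and harmonic frequencies alike, an ideal gas at 298.15 K and 1 atm; in this class one molecule passes through the saddle point, and barriers count from the reactant at its lowest located minimum.

The Gibbs free energy of activation is the electronic barrier plus the changes in zero-point energy and thermal enthalpy, plus the entropy term, which is minus the temperature times the change in entropy.

This reaction's barrier: 51.4 kcal/mol in electronic energy, 49.2 kcal/mol in free energy; the correction is -2.2 kcal/mol.

The entropy term alone comes to -0.2 kcal/mol: a single molecule keeps its translation and nearly all its rotation on the way to the saddle point.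

Four in five of 44 counted reactions of the class show a correction from -2.7 kcal/mol to -1.4 kcal/mol, median -1.9 kcal/mol; here it lies inside that range.

For a further reaction of the class: its electronic barrier less 1.9 kcal/mol, margin 0.8 kcal/mol: enough in at least four of five counted reactions.

What the median correction gives here, 49.5 kcal/mol, misses the computed 49.2 kcal/mol by 0.3 kcal/mol: inside the margin.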